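Reactant end of the path, nothing has started to change yet, and the whole step goes on one line: `C[C:2]1=[C:4](c2ccc(Br)cc2)[CH2:5][CH:8]=[CH:7][CH2:11]1>>C[c:2]1[c:4](-c2ccc(Br)cc2)[cH:5][cH:8][cH:7][cH:11]1.[H][H]`. The step drawn here, read from left to right, is a loss of dihydrogen from a cyclohexa-1,4-diene to an arene.

Walk the reactant round its ring first. It is a six-membered carbon ring, and the atoms come in the order C2, C4, C5, C8, C7, C11, then back to C2. Two double bonds are drawn in it, C4-C2 and C7-C8. Between them sit two methylene carbons, C5 and C11, each carrying two hydrogens. One hydrogen on each leaves, and is named here after its carbon: H5 on C5, H11 on C11. Its partner stays put and ends as that carbon's ring hydrogen in the product.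

Now the groups. C2 carries a methyl group. C4 carries a phenyl ring with a bromine para to the bond that ties it to C4. These are the only groups on the ring; C8 and C7 carry one hydrogen each. C5 stands next to the aryl-bearing C4, and C11 stands next to the methyl-bearing C2. Two ring atoms lie between C5 and C11 whichever way round you go: C4 and C2 one way, C8 and C7 the other.

Right-hand side: two molecules. One is the same carbon skeleton as a benzene ring, with the methyl group on C2 and the bromophenyl ring on C4, neighbours in the ring, and hydrogens on C5, C8, C7 and C11. The other is dihydrogen, made of H5 and H11.

Bookkeeping, all in the same step. One new bond: H5-H11 forms. Two bonds break: H5-C5 is lost and C11-H11 is lost. The remaining changes sit in the ring, where no carbon-carbon bond breaks. C5-C4, C5-C8, C2-C11 and C11-C7, drawn single in the reactant, gain double-bond character. C4-C2 and C7-C8, drawn double, give up double-bond character. The bonds from the ring to the methyl group and to the bromophenyl ring stay in place. That leaves three bonds to hydrogen to watch along the path: H5-H11, H5-C5 and C11-H11.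

Counted from the minimum at the reactant end of the path, the energies are electronic, at B3LYP-D3(BJ)/def2-SVP in the gas phase; how far a bond has come is measured by the share made of its change in Wiberg bond order from end to end of the path. The barrier comes to 45.2 kcal/mol, the reaction energy to -2.5 kcal/mol. At the saddle point H5-H11 measures 1.03 Å (bond order 0.43), H5-C5 measures 1.50 Å (bond order 0.46) and C11-H11 measures 1.50 Å (bond order 0.46). On the mean the three forming and breaking bonds have come 48% of their way at the saddle point; the 45 steps of its class computed alike show a median of 47%, eight of ten between 46% and 48%: this step lies at the upper edge of that span, within a point of its end. Halved at the median of their reaction energies, -3.4 kcal/mol, these steps show a median of 46% at the saddle points of the more downhill half and of 48% in the other half: in this class the bonds have come less far at the saddle points of the more downhill steps; this step is of the less downhill half. Three classes computed alike, in the order of their median reaction energies, each with that median and with the median of how far the bonds have come at its saddle points: a 1,3-dipolar cycloaddition of an azimine to an alkyne, 158 steps: -51.5 kcal/mol, 30%; a [2+2] cycloaddition of two ketenes to a cyclobutane-1,3-dione, 68 steps: -27.8 kcal/mol, 39%; this step's class, 45 steps: -3.4 kcal/mol, 47%. Eight of ten or more of the steps of this step's class keep within one point of its median; allow for as much on a next step of the class; less far the more downhill that next step is.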